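`C/[C:7](C(=O)C(F)(F)F)=[S+:9]\[O-:4].C[C:6]#[C:5]CC#N`

Study notes, starting from one ring of five atoms: C7, S9 and O4 come from one molecule, C5 and C6 from the other, and at the transition state these five reacting atoms form the ring in which the bonds change. Drawn for the cyanomethyl member: `C/[C:7](C(=O)C(F)(F)F)=[S+:9]\[O-:4].C[C:6]#[C:5]CC#N>>C[C@:7]1(C(=O)C(F)(F)F)[S:9][O:4][C:5](CC#N)=[C:6]1C`.

Reading the labels. The shared reactant is `C/[C:7](=[S+:9]\[O-:4])C(=O)C(F)(F)F`. C7 carries a methyl group and a carbonyl group with a trifluoromethyl group on it. C7 is double-bonded to S9, which has a formal plus charge, and O4 sits on S9 with a formal minus charge. The varied partner has a triple bond between C6 and C5, and C6 carries a methyl group in all four members.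

Two bonds form: C7-C6 and O4-C5. C7-C6 joins two carbons. O4-C5 joins oxygen to carbon, and the varied group stands on that carbon. C7-S9 drops to a single bond. C6-C5 is drawn triple on one side and double on the other. In the product, `C[C:6]1=[C:5](CC#N)[O:4][S:9][C@:7]1(C)C(=O)C(F)(F)F`, the ring runs C7, S9, O4, C5, C6 and back to C7, and the drawn charges on S9 and O4 are gone. C7 now holds four groups: its methyl group, the carbonyl group, S9 and C6. C5 and C6 keep their substituents and share the ring's double bond.

What differs is the group on C5, and C5 is the atom that takes up O4, so the varied group stands directly on one end of a new bond. The four partners are `C[C:6]#[C:5]CC#N` for cyanomethyl, `C[C:6]#[C:5]Br` for bromo, `C[C:6]#[C:5]CC` for ethyl and `C[C:6]#[C:5]CO` for hydroxymethyl. Sorting by the atom bonded to C5 gives two groups. In the bromo member that atom is bromine, bonded straight to the triple bond. In the cyanomethyl, ethyl and hydroxymethyl members it is a methylene carbon, and the difference sits one atom beyond it: a cyano group, a methyl group, a hydroxyl group. All four share the ring of five atoms at the transition state, and in each O4 goes to C5.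

Open questions for later me. How high is the climb for each member? Does the atom on C5 sort the barriers? Which other quantity moves from member to member along with the barrier: the reaction energy, a bond length, how far a bond has come?

The convention comes now, ahead of any energy: the level is ωB97M-V/def2-TZVP//B3LYP-D3(BJ)/def2-SVP in the gas phase, the energies are given in electronic energy and a barrier is counted from the separated molecules, unless something else is named. Taking the four partners against the shared reactant, in rising order of the barrier in electronic energy above the separated molecules at ωB97M-V/def2-TZVP//B3LYP-D3(BJ)/def2-SVP in the gas phase: the hydroxymethyl member, 21.7 kcal/mol; the cyanomethyl member, 24.4 kcal/mol, and the ethyl member, 24.9 kcal/mol, about the same; the bromo member, 26.9 kcal/mol. The series spans a range of 5.2 kcal/mol between the lowest and the highest value of the barrier in electronic energy above the separated molecules at ωB97M-V/def2-TZVP//B3LYP-D3(BJ)/def2-SVP in the gas phase in the series. Beside it I keep a range of 6.9 kcal/mol between the lowest and the highest value of the barrier in electronic energy above the separated molecules at B3LYP-D3(BJ)/def2-SVP in the gas phase in the series.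

One quantity at a time, then, and the reaction energy comes up next: the whole step, from the two separate reactants to the closed ring. For the four rings, in rising order of the reaction energy in electronic energy between the separate, relaxed molecules of the two sides at ωB97M-V/def2-TZVP//B3LYP-D3(BJ)/def2-SVP in the gas phase: the bromo member, -52.7 kcal/mol; the ethyl member, -50.5 kcal/mol, and the cyanomethyl member, -50.3 kcal/mol, and the hydroxymethyl member, -50.1 kcal/mol, about the same.

Next the saddle point itself, bond by bond. How long are the two new bonds there? Starting with the carbon-carbon bond, in rising order of the length of C7-C6 at the transition state: the hydroxymethyl member, 2.08 Å; the ethyl member, 2.21 Å, and the cyanomethyl member, 2.23 Å, and the bromo member, 2.24 Å, about the same. For the bond from oxygen to the carbon that holds the varied group, in rising order of the length of O4-C5 at the transition state: the cyanomethyl member, 2.10 Å; the bromo member, 2.14 Å, and the ethyl member, 2.15 Å, about the same; the hydroxymethyl member, 2.27 Å.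

Lengths alone leave open how far each bond has come, and that needs a scale: bond orders are Wiberg bond orders in the IAO basis, at B3LYP-D3(BJ)/def2-SVP. On the carbon-carbon side, in rising order of the share of its change in bond order that C7-C6 has made at the transition state: the bromo member, 34%, and the cyanomethyl member, 34%, and the ethyl member, 35%, about the same; the hydroxymethyl member, 43%. Now the oxygen side, member by member. O4-C5 stands at 30% of its change in bond order at the transition state of the cyanomethyl member, and O4-C5 stands at 29% of its change in bond order at the transition state of the ethyl member. O4-C5 stands at 28% of its change in bond order at the transition state of the bromo member, and O4-C5 stands at 26% of its change in bond order at the transition state of the hydroxymethyl member.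

Pairing the two new bonds inside a single member, C7-C6 is further along than O4-C5 at the transition state of the hydroxymethyl member. A closing note on where the saddle point sits along the path: the transition state is early in all four members.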